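`O=[C:7]=[CH:1]Br.FC(F)[CH:5]=[O:4]>>O=[C:7]1[C@H:1](Br)[C@@H:5](C(F)F)[O:4]1`

`O=[C:7]=[CH:1]Br.CCC[CH:5]=[O:4]>>CCC[C@@H:5]1[C@@H:1](Br)[C:7](=O)[O:4]1`

The pair shown is made of two reactions of a single class: each time, from left to right as drawn, a [2+2] cycloaddition of a ketene with a carbonyl compound to a beta-lactone.

On the left-hand side of both the difluoromethyl member and the propyl member stands the same ketene, bromoketene, in which C1 bears the bromine and is double-bonded to C7. Its partner is an aldehyde with C5 double-bonded to O4: difluoroacetaldehyde in the difluoromethyl member, butanal in the propyl member. The right-hand side of each member holds a single molecule, built on a four-membered ring. That ring runs through C1, C7, O4 and C5, and C7 carries a carbonyl oxygen. Two new bonds stand in it: C1-C5 forms, and C7-O4 forms. C1-C7 drops to a single bond, and C5-O4 drops to a single bond. The one group that is changed is the group on C5, difluoromethyl in one member and propyl in the other. On both sides it sits on C5, itself an atom whose bonds change.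

Either member's reaction energy is a difference between the separate, relaxed molecules of the two sides: right-hand side less left-hand side; lower means more negative or less positive, and a lower member is named only where the two differ by more than 1.0 kcal/mol; structures are not part of the comparison: reactants and products are those optimised at B3LYP-D3(BJ)/def2-SVP for both levels; gas phase and electronic energy are common to the four reaction energies.

The reaction energies at B3LYP/def2-SVP are -35.7 kcal/mol (the difluoromethyl member) and -31.0 kcal/mol (the propyl member), so that the difluoromethyl member lies 4.7 kcal/mol lower.

Taken at B3LYP-D3(BJ)/def2-SVP, the reaction energy is -40.4 kcal/mol in the difluoromethyl member's case and -35.8 kcal/mol in the propyl member's, so that the difluoromethyl member lies 4.6 kcal/mol lower.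

The difference, the propyl member's reaction energy less the difluoromethyl member's, is itself a reaction energy: that of a formal exchange, the propyl member's reaction run forwards and the difluoromethyl member's run backwards.

Between B3LYP/def2-SVP and B3LYP-D3(BJ)/def2-SVP the shifts in reaction energy are -4.7 kcal/mol for the difluoromethyl member, -4.8 kcal/mol for the propyl member: the difference goes from +4.7 kcal/mol to +4.6 kcal/mol, a change of 0.1 kcal/mol.

The count for this class covers 461 pairs built from 357 reactions: the median shift of a reaction energy is 5.4 kcal/mol in size, the median change of a difference 0.9 kcal/mol; eight in ten differences change by 1.5 kcal/mol or less; a lower member is named at B3LYP/def2-SVP in 396 pairs; at B3LYP-D3(BJ)/def2-SVP that member stays lower in 379, gives way in none, and the call is too close in 17; this pair is one of the pairs counted for the class.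

For a pair of the class that was not counted, the difference at B3LYP-D3(BJ)/def2-SVP can be put equal to the one at B3LYP/def2-SVP, a rule that is off by 1.5 kcal/mol or less eight times out of ten; in 379 of the 396 ranked pairs the lower member stays the same; a difference changes by 0.9 kcal/mol in the median, a reaction energy on its own shifts by 5.4 kcal/mol: at least twice as much; what is measured is the change of level, not the error of either level.

The rule, applied to this pair, misses by 0.1 kcal/mol, within the 1.5 kcal/mol allowed; at B3LYP/def2-SVP as at B3LYP-D3(BJ)/def2-SVP, the lower reaction energy belongs to the difluoromethyl member.

How often such an estimate holds was counted on some computed cases of the class; for further cases it may hold less often.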